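On the left of `COC(=O)[C@@:9]12[C@@H](Cl)C[C@@H:3]([CH:6]=[CH:1]1)[O:4][C:2]2=O>>COC(=O)[C:9]1=[CH:1][CH:6]=[CH:3]C[C@@H]1Cl.O=[C:2]=[O:4]`, C9 carries an ester group and stands next to the ring carbon that bears the chlorine. C9 is also bonded to the carbonyl carbon C2, and C2 is joined through O4 to C3. C3 is bonded to C6, C6 is doubly bonded to C1, and C1 is bonded to C9. The step drawn here, read from left to right, is a retro-Diels-Alder loss of carbon dioxide from the bicyclic adduct of a 2-pyrone and an alkene.

Which bonds have to change? C9-C2 breaks and C3-O4 breaks, and the atoms C2 and O4 leave as carbon dioxide. In the ring, C9-C1 rises to a double bond, C6-C3 rises to a double bond, and C1-C6 drops to a single bond; in the departing carbon dioxide, C2-O4 rises to a double bond. The transition state has the s-cis shape: the non-reacting carbonyl group on C9 has its oxygen on the same side of its bond to C9 as the forming double bond C9-C1.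

What should this step cost, and what should it return? The forecaster reasoned that carbon dioxide would be an exceptionally stable fragment to expel and that its bonds would loosen readily. The ester group on C9 was expected to conjugate with the new double bond and to stabilise the developing diene. The forecaster argued that a conjugated diene and carbon dioxide would outweigh the loss of two single bonds. The reaction was expected to run downhill in electronic energy.

How high is the saddle point? Unless something else is named, barriers are counted from the reactant at its lowest located minimum and given in electronic energy, in the gas phase, at ωB97M-V/def2-TZVP//B3LYP-D3(BJ)/def2-SVP. The calculation arrives at a 34.9 kcal/mol barrier above the reactant at its lowest located minimum, in electronic energy at ωB97M-V/def2-TZVP//B3LYP-D3(BJ)/def2-SVP in the gas phase. The blind forecast of 34.0 kcal/mol for the barrier in electronic energy above the reactant at its lowest located minimum at ωB97M-V/def2-TZVP//B3LYP-D3(BJ)/def2-SVP in the gas phase came out 0.9 kcal/mol too low, which counts as a hit.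

What happens to that number as the kind of energy changes? Zero-point energy is the vibrational energy that a molecule keeps even in its lowest vibrational state. Including it gives a 32.4 kcal/mol barrier above the reactant at its lowest located minimum, in electronic energy with zero-point energy at ωB97M-V/def2-TZVP//B3LYP-D3(BJ)/def2-SVP in the gas phase. The next kind brings a 32.8 kcal/mol barrier above the reactant at its lowest located minimum, in enthalpy at ωB97M-V/def2-TZVP//B3LYP-D3(BJ)/def2-SVP in the gas phase. Free energy then comes to a 32.0 kcal/mol barrier above the reactant at its lowest located minimum, in free energy (harmonic, 1 atm) at ωB97M-V/def2-TZVP//B3LYP-D3(BJ)/def2-SVP in the gas phase. The Grimme treatment of the low modes yields a 32.1 kcal/mol barrier above the reactant at its lowest located minimum, in free energy (low modes after Grimme, 1 atm) at ωB97M-V/def2-TZVP//B3LYP-D3(BJ)/def2-SVP in the gas phase. Turning to the other standard state, the calculation has a 32.0 kcal/mol barrier above the reactant at its lowest located minimum, in free energy (harmonic, 1 M) at ωB97M-V/def2-TZVP//B3LYP-D3(BJ)/def2-SVP in the gas phase. With the Grimme treatment, that standard state carries a 32.1 kcal/mol barrier above the reactant at its lowest located minimum, in free energy (low modes after Grimme, 1 M) at ωB97M-V/def2-TZVP//B3LYP-D3(BJ)/def2-SVP in the gas phase.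

Where does the step lead? The path ends at a reaction energy that comes to -11.6 kcal/mol between the minima at the two ends of the path, in electronic energy at ωB97M-V/def2-TZVP//B3LYP-D3(BJ)/def2-SVP in the gas phase. The geometry method alone gives a reaction energy that comes to -16.6 kcal/mol between the minima at the two ends of the path, in electronic energy at B3LYP-D3(BJ)/def2-SVP in the gas phase. Full separation brings a reaction energy that comes to -8.1 kcal/mol between the separate, relaxed molecules of the two sides, in electronic energy at ωB97M-V/def2-TZVP//B3LYP-D3(BJ)/def2-SVP in the gas phase. The blind forecast of -12.0 kcal/mol for the reaction energy in electronic energy between the separate, relaxed molecules of the two sides at ωB97M-V/def2-TZVP//B3LYP-D3(BJ)/def2-SVP in the gas phase came out 3.9 kcal/mol too low.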